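Look first at what sits on the reacting atoms in `C1C[N+:4]([O-:8])=[CH:9]C1.C[C:3]#[C:7]c1cccnc1>>C[C:3]1=[C:7](c2cccnc2)[O:8][N:4]2CCC[C@@H:9]21`. In the ring of five atoms on the left, N4 carries O8 and is double-bonded to C9, a carbon with one hydrogen. In the other molecule a triple bond joins C3 and C7; C3 carries a methyl group and C7 a pyridine ring.

Which bonds must change? C9-C3 forms and O8-C7 forms, so two new bonds close a ring of five atoms: C9, C3, C7, O8 and N4. C9-N4 drops to a single bond, and C3-C7 is drawn double in the product.

The step drawn here, read from left to right, is a 1,3-dipolar cycloaddition of a nitrone to an alkyne.

How high should the climb be? The forecaster reasoned that a triple bond is harder to distort than a comparable double bond. Both substituents on the triple bond would have to bend out of line at the transition state at some cost. The forecaster judged the triple bond to be conjugated with the pyridine ring but not strongly activated. The barrier should then stand somewhat above that of a terminal activated alkene.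

How far downhill should the step run? The forecaster argued that two pi bonds are traded for two sigma bonds. The step should therefore be clearly downhill. The weak linkage of carbon, oxygen and nitrogen in the product should trim the gain.

What height does the calculation find? Unless something else is named, barriers are counted from the separated molecules and given in electronic energy, in the gas phase, at ωB97M-V/def2-TZVP//B3LYP-D3(BJ)/def2-SVP. The saddle point stands at a 13.7 kcal/mol barrier in electronic energy above the separated molecules at ωB97M-V/def2-TZVP//B3LYP-D3(BJ)/def2-SVP in the gas phase. On the height of this climb, the blind forecast of 14.0 kcal/mol for the barrier in electronic energy above the separated molecules at ωB97M-V/def2-TZVP//B3LYP-D3(BJ)/def2-SVP in the gas phase proved 0.3 kcal/mol too high, which counts as a hit.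

What happens to that figure as the kind of energy changes? Zero-point energy is the vibrational energy that a molecule keeps even at absolute zero. With it the calculation has a 14.9 kcal/mol barrier in electronic energy with zero-point energy above the separated molecules at ωB97M-V/def2-TZVP//B3LYP-D3(BJ)/def2-SVP in the gas phase. The barrier, counted from the separated molecules, rises by 1.2 kcal/mol when electronic energy with zero-point energy takes the place of electronic energy at B3LYP-D3(BJ)/def2-SVP in the gas phase.

Enthalpy comes next, with a 14.4 kcal/mol barrier in enthalpy above the separated molecules at ωB97M-V/def2-TZVP//B3LYP-D3(BJ)/def2-SVP in the gas phase.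

And free energy? The calculation arrives at a 28.7 kcal/mol barrier in free energy (harmonic, 1 atm) above the separated molecules at ωB97M-V/def2-TZVP//B3LYP-D3(BJ)/def2-SVP in the gas phase. Another treatment of the low modes gives a 28.9 kcal/mol barrier in free energy (low modes after Grimme, 1 atm) above the separated molecules at ωB97M-V/def2-TZVP//B3LYP-D3(BJ)/def2-SVP in the gas phase. A change of standard state leads to a 27.0 kcal/mol barrier in free energy (low modes after Grimme, 1 M) above the separated molecules at ωB97M-V/def2-TZVP//B3LYP-D3(BJ)/def2-SVP in the gas phase. Its harmonic counterpart is a 26.8 kcal/mol barrier in free energy (harmonic, 1 M) above the separated molecules at ωB97M-V/def2-TZVP//B3LYP-D3(BJ)/def2-SVP in the gas phase. The barrier, counted from the separated molecules, rises by 13.3 kcal/mol when free energy (low modes after Grimme, 1 M) takes the place of electronic energy at B3LYP-D3(BJ)/def2-SVP in the gas phase.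

Where does the step lead? The path ends with a -41.1 kcal/mol reaction energy in electronic energy between the minima at the two ends of the path at ωB97M-V/def2-TZVP//B3LYP-D3(BJ)/def2-SVP in the gas phase. The same path also carries a -36.8 kcal/mol reaction energy in electronic energy between the minima at the two ends of the path at B3LYP-D3(BJ)/def2-SVP in the gas phase. The two sides stand at a -47.6 kcal/mol reaction energy in electronic energy between the separate, relaxed molecules of the two sides at ωB97M-V/def2-TZVP//B3LYP-D3(BJ)/def2-SVP in the gas phase. The blind forecast of -46.0 kcal/mol for the reaction energy in electronic energy between the separate, relaxed molecules of the two sides at ωB97M-V/def2-TZVP//B3LYP-D3(BJ)/def2-SVP in the gas phase proved 1.6 kcal/mol too high, which counts as a hit.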